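`CS(=O)(=O)O[B:4](OS(C)(=O)=O)[CH2:3][C:1](C)=[O:5]`

We have to make B4-O5 and break B4-C3: the carbonyl oxygen O5 ends up on boron, and C3 comes off it. In the same step C3-C1 rises to a double bond and C1-O5 drops to a single bond. On the board we write the mesyloxy member, `CS(=O)(=O)O[B:4](OS(C)(=O)=O)[CH2:3][C:1](C)=[O:5]>>CS(=O)(=O)O[B:4](OS(C)(=O)=O)[O:5][C:1](C)=[CH2:3]`, beside the methylthio member, `CS[B:4](SC)[CH2:3][C:1](C)=[O:5]>>CS[B:4](SC)[O:5][C:1](C)=[CH2:3]`.

Boron starts out bound to a carbon and two of the varied groups, and it ends up with an oxygen in place of that carbon. The change we have made is in those two groups: two mesyloxy groups, each bound through oxygen, or two methylthio groups, each bound through sulfur. They stand directly on B4, an atom that gains one bond and loses another. Nothing else differs between the two members.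

What does this swap do to the barrier? How far has each bond at B4 come at the saddle point? What charges do the reacting atoms carry there? And where does the step end?

We take the barrier to begin with. Barriers are counted from the reactant at its lowest located minimum; unless something else is named they are given in electronic energy, in the gas phase, at ωB97M-V/def2-TZVP//B3LYP-D3(BJ)/def2-SVP. In the calculation, going from the methylthio member to the mesyloxy member lowers the barrier in electronic energy above the reactant at its lowest located minimum at ωB97M-V/def2-TZVP//B3LYP-D3(BJ)/def2-SVP in the gas phase by 10.6 kcal/mol, from 24.3 kcal/mol to 13.7 kcal/mol.

Now we look at each member's transition state. By bond order is meant the Wiberg bond order in the IAO basis, by charge the IAO charge, at B3LYP-D3(BJ)/def2-SVP. Both bonds in question end at B4, the atom with the changed groups, and we take them one at a time. How far has the new bond to O5 come? The share of its change in bond order that B4-O5 has made at the transition state of the methylthio member, 64%, and that at the transition state of the mesyloxy member, 66%, are about the same. Then we turn to the bond that breaks. The share of its change in bond order that B4-C3 has made at the transition state of the methylthio member, 44%, is smaller than that at the transition state of the mesyloxy member, 53%. Within the methylthio member, B4-O5 is further along than B4-C3 at the transition state of the methylthio member. Where on the path do the saddle points lie? The transition state is central in both members.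

The changed groups stand on B4. What charge does that atom carry at the saddle point? The charge on B4 at the transition state of the mesyloxy member, 0.56 e, is more positive than that at the transition state of the methylthio member, 0.07 e. And what about the atoms at the other ends of those two bonds, C3 and O5? The charge on C3 at the transition state of the methylthio member, -0.41 e, is more positive than that at the transition state of the mesyloxy member, -0.44 e. The charge on O5 at the transition state of the methylthio member, -0.36 e, is more positive than that at the transition state of the mesyloxy member, -0.40 e.

Where does each member finish? The reaction energy in electronic energy between the separate, relaxed molecules of the two sides at ωB97M-V/def2-TZVP//B3LYP-D3(BJ)/def2-SVP in the gas phase for the mesyloxy member, -9.6 kcal/mol, is lower than that for the methylthio member, -7.9 kcal/mol.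

We close on the two barriers with the geometries' own functional: the barrier in electronic energy above the reactant at its lowest located minimum at B3LYP-D3(BJ)/def2-SVP in the gas phase for the mesyloxy member, 16.2 kcal/mol, is lower than that for the methylthio member, 27.7 kcal/mol.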